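What does the transition state of the step below look like, and how high does it lie?

The reaction as drawn is `O=C1CC/[N+:6](=[CH:4]\C2CC2)[N-:3]1.C[N:8]=[CH2:2]>>C[N:8]1[C@@H:4](C2CC2)[N:6]2CCC(=O)[N:3]2[CH2:2]1`. As drawn, from left to right, this step is a 1,3-dipolar cycloaddition of an azomethine imine to an imine. Partner A is `O=C1CC/[N+:6](=[CH:4]\C2CC2)[N-:3]1`, which bears N3, C4 and N6, and partner B is `[CH2:2]=[N:8]C`, which bears C2 and N8.

Start with the drawing. Partner A is built on a five-membered ring that holds a carbonyl group. Its ring nitrogen N6 carries a formal positive charge and a double bond to C4, and C4 bears a cyclopropyl group and one hydrogen. Its ring nitrogen N3 carries the formal negative charge and is bonded to the carbonyl carbon. In partner B, N8 bears a methyl group and is double-bonded to C2, a methylene end.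

Two bonds form: C4-N8 and N3-C2. C4-N6 drops to a single bond, and N8-C2 drops to a single bond. The product holds two five-membered rings that share a nitrogen-nitrogen bond.

The bond orders are of Wiberg's kind, in the IAO basis and the charges are IAO charges, at B3LYP-D3(BJ)/def2-SVP. How long are the new bonds at the transition state, and how far has each come? The optimised structure has 1.97 Å for C4-N8 and 2.13 Å for N3-C2 at the transition state, with a single imaginary frequency of 396i cm-1. It carries a C4-N8 bond order of 0.44 at the transition state and an N3-C2 bond order of 0.35. C4-N8 has made 44% of its change in bond order, and N3-C2 has made 35% of its change in bond order. The two drawn double bonds show a C4-N6 bond order of 1.32 and an N8-C2 bond order of 1.54.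

Where on the path does this structure lie, and is there an intermediate on the way? The two forming bonds have made 39% of their change in bond order on average, and this is an early transition state. The path has a single stage.

Which partner gives electrons? In the calculation, the structure carries a net charge of -0.01 e on partner A at the transition state and a net charge of 0.01 e on partner B at the transition state. The frontier orbitals offer a second view of this question: the gap from the HOMO of partner A to the LUMO of partner B at B3LYP-D3(BJ)/def2-SVP, 5.4 eV, and the gap from the HOMO of partner B to the LUMO of partner A at B3LYP-D3(BJ)/def2-SVP, 5.5 eV, are about the same.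

Now the energy. What follows is electronic energy at ωB97M-V/def2-TZVP on geometries from B3LYP-D3(BJ)/def2-SVP in the gas phase, with each barrier counted from the complex of the two partners, wherever nothing else is named. The calculation gives a barrier of 12.7 kcal/mol at ωB97M-V/def2-TZVP//B3LYP-D3(BJ)/def2-SVP in the gas phase, in electronic energy, above the complex of the two partners. The step ends with a reaction energy of -25.8 kcal/mol at ωB97M-V/def2-TZVP//B3LYP-D3(BJ)/def2-SVP in the gas phase, in electronic energy, between the minima at the two ends of the path.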